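Which bonds have to be made and which broken in `COC(=O)c1ccc(/[N:9]=[C:7](\C)[N:4]=[N+:8]=[N-:3])cc1>>COC(=O)c1ccc(-[n:9]2[c:7](C)[n:4][n:8][n:3]2)cc1`? Read from the two drawings, N9-N3 is the one new bond, and no bond has to break outright. N3, the end of the three-nitrogen chain N4, N8, N3, has to reach N9, the nitrogen that carries the benzene ring with its ester group. The links C7-N4, N9-C7, N4-N8 and N8-N3 remain between the same atoms, and what has to change there is their bond order. The product carries a five-membered ring of four nitrogens and one carbon, with the methyl group on the carbon. The step drawn here, read from left to right, is an azide-tetrazole ring closure.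

The saddle point and the minima on both sides were optimised at B3LYP-D3(BJ)/def2-SVP, and every other level here is a single point on those geometries. What has to be known? How high is the barrier for this step, and how far does that figure differ from one level to the next? The ground comes first: the level is B3LYP-D3(BJ)/def2-SVP in the gas phase and the energies are given in electronic energy, unless something else is named; a barrier is counted from the reactant at its lowest located minimum.

A sceptic asks for the shifts ahead of the barriers, one single point at a time. To begin, in electronic energy in the gas phase, the change from B3LYP-D3(BJ)/def2-SVP to B3LYP/6-31G(d)//B3LYP-D3(BJ)/def2-SVP lowers the barrier, counted from the reactant at its lowest located minimum, by 1.3 kcal/mol. Next, in electronic energy in the gas phase, the change from B3LYP-D3(BJ)/def2-SVP to B3LYP-D3(BJ)/def2-TZVP//B3LYP-D3(BJ)/def2-SVP moves the barrier, counted from the reactant at its lowest located minimum, by 0.4 kcal/mol, which counts as about the same. What of the levels with other names? For the first of them, in electronic energy in the gas phase, the change from B3LYP-D3(BJ)/def2-SVP to M06-2X/def2-TZVP//B3LYP-D3(BJ)/def2-SVP raises the barrier, counted from the reactant at its lowest located minimum, by 3.6 kcal/mol. The second needs its own check: in electronic energy in the gas phase, the change from B3LYP-D3(BJ)/def2-SVP to ωB97M-V/def2-TZVP//B3LYP-D3(BJ)/def2-SVP moves the barrier, counted from the reactant at its lowest located minimum, by 0.7 kcal/mol, which counts as about the same. With the last, in electronic energy in the gas phase, the change from B3LYP-D3(BJ)/def2-SVP to ωB97X-D/6-311+G(d,p)//B3LYP-D3(BJ)/def2-SVP raises the barrier, counted from the reactant at its lowest located minimum, by 1.1 kcal/mol.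

Shifts alone leave the height itself open. What is the barrier at each level? In the same order, the barrier in electronic energy above the reactant at its lowest located minimum in the gas phase, always with the saddle point and the minima on both sides as optimised at B3LYP-D3(BJ)/def2-SVP, comes to 14.6 kcal/mol at B3LYP-D3(BJ)/def2-SVP, 13.3 kcal/mol at B3LYP/6-31G(d), 15.0 kcal/mol at B3LYP-D3(BJ)/def2-TZVP, 18.2 kcal/mol at M06-2X/def2-TZVP, 15.3 kcal/mol at ωB97M-V/def2-TZVP and 15.7 kcal/mol at ωB97X-D/6-311+G(d,p).

One question remains: where does the step end in energy, level by level? Taking the levels in the same order, the calculation starts from a reaction energy of -10.7 kcal/mol in electronic energy between the separate, relaxed molecules of the two sides at B3LYP-D3(BJ)/def2-SVP in the gas phase. Then comes a reaction energy of -13.1 kcal/mol in electronic energy between the separate, relaxed molecules of the two sides at B3LYP/6-31G(d)//B3LYP-D3(BJ)/def2-SVP in the gas phase. The next single point brings a reaction energy of -9.5 kcal/mol in electronic energy between the separate, relaxed molecules of the two sides at B3LYP-D3(BJ)/def2-TZVP//B3LYP-D3(BJ)/def2-SVP in the gas phase. Beside it stands a reaction energy of -14.0 kcal/mol in electronic energy between the separate, relaxed molecules of the two sides at M06-2X/def2-TZVP//B3LYP-D3(BJ)/def2-SVP in the gas phase. Another single point brings a reaction energy of -16.8 kcal/mol in electronic energy between the separate, relaxed molecules of the two sides at ωB97M-V/def2-TZVP//B3LYP-D3(BJ)/def2-SVP in the gas phase. The series closes with a reaction energy of -15.7 kcal/mol in electronic energy between the separate, relaxed molecules of the two sides at ωB97X-D/6-311+G(d,p)//B3LYP-D3(BJ)/def2-SVP in the gas phase.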